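The left side of the drawing has two molecules. In `[CH2:6]=[NH+:2][CH2-:3]` a methylene carbon, C6, is doubly bonded to N2, which carries a hydrogen and a formal positive charge. N2 is also bonded to C3, a carbon with two hydrogens and a formal negative charge. In `C[C:8]#[C:4]C1OCCO1` the triple bond C8-C4 has a methyl group on C8. On C4 stands a five-membered ring with two oxygen atoms, attached through the ring carbon that lies between those oxygens.

The whole change as drawn is `[CH2:6]=[NH+:2][CH2-:3].C[C:8]#[C:4]C1OCCO1>>C[C:8]1=[C:4](C2OCCO2)[CH2:3][NH:2][CH2:6]1`. As drawn, from left to right, this step is a 1,3-dipolar cycloaddition of an azomethine ylide to an alkyne. The drawn product has a new five-membered ring of N2, C3, C4, C8 and C6, with the methyl group on C8 and the ring with the two oxygen atoms on C4. Two bonds form, C6-C8 and C3-C4. C6-N2 drops to a single bond. C8-C4 is drawn as a triple bond on the left and as a double bond on the right.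

Following these bonds takes two conventions. The charges are IAO charges and the bond orders are of Wiberg's kind, in the IAO basis. Unless something else is named, barriers are counted from the complex of the two partners and given in electronic energy, in the gas phase, at B3LYP-D3(BJ)/def2-SVP.

The pairs to look at are C6 with C8 and C3 with C4. Once 25% of the stretch of the path in which the bonds change lies behind, the electronic energy at B3LYP-D3(BJ)/def2-SVP in the gas phase has come to 10.8 kcal/mol above the complex of the two partners; C6-C8 measures 2.64 Å (bond order 0.14), C3-C4 measures 2.57 Å (0.14).

Where does the transition state lie? The transition state comes at 31% of the stretch of the path in which the bonds change. How high is it? The climb comes out as an 11.0 kcal/mol barrier above the complex of the two partners, in electronic energy at B3LYP-D3(BJ)/def2-SVP in the gas phase. Beside it stands a 10.0 kcal/mol barrier above the complex of the two partners, in electronic energy at ωB97M-V/def2-TZVP//B3LYP-D3(BJ)/def2-SVP in the gas phase.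

C6-C8 and C3-C4 are the two bonds to compare at that saddle point. Which of them has come further there? C3-C4 and C6-C8 are about equally far along at the transition state. How far have the two come by bond order? The two forming bonds have made 18% of their change in bond order at the transition state, on average: by that measure (under 40% early, over 60% late) it is early; where it lies on the way, in per cent of the stretch, is another measure.

Do C6-C8 and C3-C4 change together, or one after the other? Along the path C3-C4 and C6-C8 change together. Along the path the bonds change in one stage. Bond by bond, C6-C8 has made half of its change by 56% of the stretch of the path in which the bonds change, and C3-C4 has made half of its change by 55% of that stretch.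

The pairs C6 with C8 and C3 with C4 are the ones to read again. Once 76% of the stretch of the path in which the bonds change lies behind, the electronic energy at B3LYP-D3(BJ)/def2-SVP in the gas phase has come to 21.2 kcal/mol below the complex of the two partners; C6-C8 measures 1.93 Å (bond order 0.77), C3-C4 measures 1.89 Å (0.78).

From the point at 76% of that stretch the energy has 50.6 kcal/mol yet to fall to the minimum at the product end of the path. The calculation gives the step a -71.8 kcal/mol reaction energy between the minima at the two ends of the path, in electronic energy at B3LYP-D3(BJ)/def2-SVP in the gas phase.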